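As drawn, the reactant `C/[C:4](=[N:8]\N)[CH:7]=[C:2]=[NH:6]` is an open chain. C4 bears a methyl group and is doubly bonded to N8, which in turn bears an amino group. C4 is also joined to C7, a carbon with one hydrogen, and C7 is linked by cumulated double bonds through C2 to N6, which carries a hydrogen. In the product `C[c:4]1[n:8](N)[nH+:6][c-:2][cH:7]1` the chain has become a ring of five members, drawn with a positive formal charge on N6 and a negative one on C2. A single new bond is needed for this: N8-N6 forms. No bond breaks as drawn. The other four ring bonds, C4-N8, C4-C7, C7-C2 and N6-C2, stay in place while the multiple bonds of the chain are redistributed over the ring.

What would one expect from the structures alone? The forecaster reasoned that the amino group on N8 would make this nitrogen the attacking partner. It expected the methyl group on C4 to do little to the barrier. The forecaster thought that an attack on the nitrogen end of the cumulated unit should cost extra energy, since that unit would have to bend and two nitrogen lone pairs would have to come close. The forecaster argued that the delocalised ring would pay some of this back, and that the charge separation in the product would limit that payback. From this balance it expected a transition state midway along the closure. The forecaster reasoned that the electron reorganisation would accompany the one bond formation continuously, so that a single stage through a single saddle point should result.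

Two conventions are needed for following the path. For the energies, barriers are counted from the minimum at the reactant end of the path; unless something else is named they are given in electronic energy, in the gas phase, at B3LYP-D3(BJ)/def2-SVP. For the bonds, bond orders are Wiberg bond orders in the IAO basis and charges are IAO charges.

The thing to look at near the reactant end is the distance between the two nitrogen atoms that are to be joined. 2% into the stretch of the path in which the bonds change, the electronic energy at B3LYP-D3(BJ)/def2-SVP in the gas phase stands at 21.8 kcal/mol above the minimum at the reactant end of the path; N8-N6 is 2.42 Å long (bond order 0.08). The next question is where on the path the saddle point stands. According to the calculation, the transition state comes at 61% of the stretch of the path in which the bonds change. On that position: the blind forecast that the transition state would be central holds: judged by how far the bond changes have come, the transition state is central.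

Beyond the saddle point the same pair of atoms remains the one to watch, now on the product side. 74% into the stretch of the path in which the bonds change, the electronic energy at B3LYP-D3(BJ)/def2-SVP in the gas phase stands at 34.3 kcal/mol above the minimum at the reactant end of the path; N8-N6 is 1.71 Å long (bond order 0.65). As to the course of the path as a whole, the blind forecast that the path would run in one stage holds: the path runs in one stage.

How high is the saddle point? The optimised path has a barrier of 35.5 kcal/mol in electronic energy above the minimum at the reactant end of the path at B3LYP-D3(BJ)/def2-SVP in the gas phase. A single-point energy on the same geometries yields a barrier of 39.9 kcal/mol in electronic energy above the minimum at the reactant end of the path at ωB97M-V/def2-TZVP//B3LYP-D3(BJ)/def2-SVP in the gas phase. For the height of the climb, the blind forecast of 27.0 kcal/mol for the barrier in electronic energy above the minimum at the reactant end of the path at B3LYP-D3(BJ)/def2-SVP in the gas phase lies 8.5 kcal/mol under the calculated value.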